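`CO[c:2]1o[cH:6][cH:5][cH:7]1.COC(=O)OC[CH:3]=[O:4]`

Two furans are drawn, each with a group on C2, the ring carbon next to the ring oxygen. `COc1ccco1` carries a methoxy group there and `CC(=O)Nc1ccco1` an acetamido group, and both meet the same aldehyde, `COC(=O)OCC=O`. The methoxy member runs as `CO[c:2]1o[cH:6][cH:5][cH:7]1.COC(=O)OC[CH:3]=[O:4]>>COC(=O)OC[C@H:3]1[C@@:2]2(OC)O[C@H:6]([CH:5]=[CH:7]2)[O:4]1`. C2-C3 forms and C6-O4 forms, so the aldehyde carbon ends up on C2 and the aldehyde oxygen on C6. C3-O4 drops to a single bond. In the ring, C2-C7 drops to a single bond, C5-C6 drops to a single bond, and C7-C5 rises to a double bond. The varied group stands on C2 itself, an atom that gains a bond.

From the structures the forecaster reasoned that a group on C2 would help by giving a lone pair to the ring. The stronger that donation, the lower the barrier should be. The methoxy oxygen was thought to offer its lone pair undiluted. The forecaster argued that the acetamido nitrogen would share its lone pair with its own carbonyl and pass less of it to the ring. The forecaster expected the methoxy member to have the lower barrier, with the gap coming mainly from the stronger donation and less from the amide sitting in the way.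

The level is ωB97M-V/def2-TZVP//B3LYP-D3(BJ)/def2-SVP in the gas phase, the energies are given in electronic energy and a barrier is counted from the separated molecules, unless something else is named. The members are compared by their exo transition states, and the endo ones are left out. The blind forecast that the methoxy member would have the lower barrier does not hold: the barrier in electronic energy above the separated molecules at ωB97M-V/def2-TZVP//B3LYP-D3(BJ)/def2-SVP in the gas phase for the acetamido member, 20.1 kcal/mol, is lower than that for the methoxy member, 24.2 kcal/mol. As for the size of the gap, the blind forecast of 1.5 kcal/mol for the gap by which the methoxy member would lie below the other, both barriers taken in electronic energy above the separated molecules at ωB97M-V/def2-TZVP//B3LYP-D3(BJ)/def2-SVP in the gas phase, came out 5.6 kcal/mol too large. Going from one member to the other, the barrier in electronic energy above the separated molecules at ωB97M-V/def2-TZVP//B3LYP-D3(BJ)/def2-SVP in the gas phase of the acetamido member lies 4.1 kcal/mol below that of the methoxy member.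

Now the transition states themselves. Bond orders are Wiberg bond orders in the IAO basis and charges are IAO charges, at B3LYP-D3(BJ)/def2-SVP. The transition state is central in both members. The group stands on C2. The next bond to ask about is C2-C3, the new bond at that very carbon. For the acetamido member, C2-C3 is further along than C6-O4 at the transition state of the acetamido member. How evenly do the two new bonds come along in each member? The synchronicity at the transition state of the acetamido member, 0.78, is smaller than that at the transition state of the methoxy member, 0.87. The two members are about the same in the mean share of their change in bond order that the two forming bonds have made and the charge on C6, all at the transition state.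

Next come the atoms at the ends of the new bonds, starting at the carbon that holds the group. Here the charge on C2 at the transition state of the acetamido member, 0.24 e, is more negative than that at the transition state of the methoxy member, 0.35 e. On the aldehyde's side, the charge on C3 at the transition state of the methoxy member, 0.08 e, is more negative than that at the transition state of the acetamido member, 0.12 e, and the charge on O4 at the transition state of the acetamido member, -0.50 e, is more negative than that at the transition state of the methoxy member, -0.47 e.

The step ends at `COC(=O)OC[C@@H]1O[C@H]2C=C[C@]1(OC)O2` for the methoxy member and at `COC(=O)OC[C@@H]1O[C@H]2C=C[C@]1(NC(C)=O)O2` for the acetamido member. For these two ends, the reaction energy in electronic energy between the separate, relaxed molecules of the two sides at ωB97M-V/def2-TZVP//B3LYP-D3(BJ)/def2-SVP in the gas phase for the methoxy member, -3.2 kcal/mol, is higher than that for the acetamido member, -4.7 kcal/mol. Back at the barriers, the barrier in electronic energy above the separated molecules at B3LYP-D3(BJ)/def2-SVP in the gas phase for the methoxy member, 21.7 kcal/mol, is higher than that for the acetamido member, 17.1 kcal/mol.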